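Start with what sits around the reacting carbon. In `O=C1N2C[C@@H]2[CH2:3][NH:5]1` the carbon C3 is a methylene group in a five-membered ring. On one side it is bonded to N5, a nitrogen that carries one hydrogen and is joined to the carbonyl carbon. On the other side it is bonded to the stereocentre, the carbon that the five-membered ring shares with the fused three-membered ring. That small ring holds the other nitrogen, which is also joined to the carbonyl carbon, so the carbonyl group stands between two nitrogens.

The whole reaction is `O=C1N2C[C@@H]2[CH2:3][NH:5]1>>[H][H].[O-]C1=[N+]2C[C@@H]2[C-:3]=[NH+:5]1`. Both hydrogens leave from the same carbon. C3-H3a breaks, C3-H3b breaks, and H3a-H3b forms, so the reacting atoms C3, H3b and H3a make a ring of three atoms at the transition state. What is left, `[O-]C1=[N+]2C[C@@H]2[C-:3]=[NH+:5]1`, is drawn with a negative formal charge on C3, now bare of hydrogen, and N5-C3 rises to a double bond in the drawing, as does the bond from the carbonyl carbon to the other nitrogen, while the carbon-oxygen bond drops to a single bond, with positive formal charges on both nitrogens and a negative one on the oxygen.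

Three questions are open. Where on the path does the transition state lie? How far have the three bonds come there? How high is the climb?

Two conventions are needed to follow the path: the charges are IAO charges and the bond orders are of Wiberg's kind, in the IAO basis. Further, energies are given in electronic energy at B3LYP-D3(BJ)/def2-SVP in the gas phase, unless something else is named, and a barrier is counted from the minimum at the reactant end of the path.

The thing to watch near the reactant end is the triangle itself, meaning the distance between the two hydrogens and the two bonds that hold them to C3. The calculation finds that 25% into the stretch of the path in which the bonds change, the electronic energy at B3LYP-D3(BJ)/def2-SVP in the gas phase stands at 79.3 kcal/mol above the minimum at the reactant end of the path; H3a-H3b is 1.17 Å long (bond order 0.15), C3-H3a is 1.14 Å long (0.79), C3-H3b is 1.71 Å long (0.64).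

Next comes the top of the path. According to the calculation, the transition state comes at 38% of the stretch of the path in which the bonds change. As for its character, judged by how far the bond changes have come, the transition state is central. On the pairing of the bonds there, at the transition state, C3-H3a and H3a-H3b are about equally far along. Over the whole way, along the path the bonds change in one stage.

Now the height. For the path itself the calculation gives a barrier of 83.2 kcal/mol in electronic energy above the minimum at the reactant end of the path at B3LYP-D3(BJ)/def2-SVP in the gas phase. The second level, on the same geometries, gives a barrier of 87.9 kcal/mol in electronic energy above the minimum at the reactant end of the path at ωB97M-V/def2-TZVP//B3LYP-D3(BJ)/def2-SVP in the gas phase.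

Beyond the top, the same triangle is the thing to look at again: how close the hydrogen pair stands to a free molecule, what still ties each hydrogen to C3, and where the energy stands. The calculation finds that 74% into the stretch of the path in which the bonds change, the electronic energy at B3LYP-D3(BJ)/def2-SVP in the gas phase stands at 74.4 kcal/mol above the minimum at the reactant end of the path; H3a-H3b is 0.78 Å long (bond order 0.82), C3-H3a is 1.69 Å long (0.17), C3-H3b is 2.30 Å long (0.13).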